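`COC[n:5]1[n:1][n:7][c:2](C(=O)OC)[n:8]1`

Look at the ring as drawn. It has five members, four nitrogens and one carbon. A methoxymethyl group sits on N5, and an ester group sits on C2. N8 stands between those two substituted atoms, and N1 and N7 carry no substituent. The reaction as drawn is `COC[n:5]1[n:1][n:7][c:2](C(=O)OC)[n:8]1>>COC[N-:5][N+:8]#[C:2]C(=O)OC.[N:1]#[N:7]`. The step drawn here, read from left to right, is a loss of dinitrogen from a 2,5-disubstituted tetrazole to a nitrile imine. Two bonds break, C2-N7 and N5-N1, and the pair N1 and N7 leaves as dinitrogen. What stays behind is an open chain in which N8 is joined to C2 and N5, with the ester group at one end and the methoxymethyl group at the other.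

What should such a step cost, judged from the drawing alone? The forecaster reasoned that the ring was delocalized all the way round. The forecaster reasoned that this stabilization had to be paid for before the triple bond of dinitrogen paid anything back. The ester group on C2 should spread the charge of the forming dipole. The methoxymethyl group on N5 should steady the developing negative charge a little. The forecaster concluded that these two groups would trim the cost of the bare ring. For the end of the step, the forecaster judged that the charge-separated product and the lost ring stabilization would outweigh the stability of dinitrogen. The ester conjugation should keep that cost moderate. The products would then lie above the reactant.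

For the energies, energies are given in electronic energy at ωB97M-V/def2-TZVP//B3LYP-D3(BJ)/def2-SVP in the gas phase, unless something else is named, and a barrier is counted from the reactant at its lowest located minimum. For this step, the calculation gives a barrier of 47.5 kcal/mol in electronic energy above the reactant at its lowest located minimum at ωB97M-V/def2-TZVP//B3LYP-D3(BJ)/def2-SVP in the gas phase. The blind forecast of 42.0 kcal/mol for the barrier in electronic energy above the reactant at its lowest located minimum at ωB97M-V/def2-TZVP//B3LYP-D3(BJ)/def2-SVP in the gas phase came out 5.5 kcal/mol too low.

The minimum at the reactant end of the path is a starting point of its own. Counted from there, the saddle point has a barrier of 47.4 kcal/mol in electronic energy above the minimum at the reactant end of the path at ωB97M-V/def2-TZVP//B3LYP-D3(BJ)/def2-SVP in the gas phase.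

Next comes the method, on unchanged geometries. On the geometries optimised at B3LYP-D3(BJ)/def2-SVP, the saddle point's and those of the minima on both sides, the barrier in electronic energy above the reactant at its lowest located minimum in the gas phase comes to 39.4 kcal/mol at B3LYP-D3(BJ)/def2-SVP, 46.3 kcal/mol at M06-2X/6-311+G(d,p), 49.1 kcal/mol at M06-2X/6-31G(d), 48.3 kcal/mol at PBE0-D3(BJ)/def2-SVP and 47.5 kcal/mol at ωB97M-V/def2-TZVP. Starting from the level that made the geometries, going from B3LYP-D3(BJ)/def2-SVP to PBE0-D3(BJ)/def2-SVP//B3LYP-D3(BJ)/def2-SVP, in electronic energy in the gas phase, raises the barrier, counted from the reactant at its lowest located minimum, by 8.9 kcal/mol. In the same way, going from B3LYP-D3(BJ)/def2-SVP to M06-2X/6-311+G(d,p)//B3LYP-D3(BJ)/def2-SVP, in electronic energy in the gas phase, raises the barrier, counted from the reactant at its lowest located minimum, by 6.9 kcal/mol. Likewise, going from B3LYP-D3(BJ)/def2-SVP to M06-2X/6-31G(d)//B3LYP-D3(BJ)/def2-SVP, in electronic energy in the gas phase, raises the barrier, counted from the reactant at its lowest located minimum, by 9.7 kcal/mol.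

For one solvent, going from the gas phase to a conductor-like polarizable continuum model of toluene at B3LYP-D3(BJ)/def2-SVP, in electronic energy, raises the barrier, counted from the reactant at its lowest located minimum, by 2.2 kcal/mol, and going from the gas phase to the SMD (solvation model based on density) continuum model of toluene at B3LYP-D3(BJ)/def2-SVP, in electronic energy, raises the barrier, counted from the reactant at its lowest located minimum, by 3.0 kcal/mol. For the other, going from the gas phase to a conductor-like polarizable continuum model of acetonitrile at B3LYP-D3(BJ)/def2-SVP, in electronic energy, raises the barrier, counted from the reactant at its lowest located minimum, by 3.9 kcal/mol, and going from the gas phase to the SMD (solvation model based on density) continuum model of acetonitrile at B3LYP-D3(BJ)/def2-SVP, in electronic energy, raises the barrier, counted from the reactant at its lowest located minimum, by 5.3 kcal/mol.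

That leaves where the step leads. The path ends with a reaction energy in electronic energy between the minima at the two ends of the path at ωB97M-V/def2-TZVP//B3LYP-D3(BJ)/def2-SVP in the gas phase that comes to 21.4 kcal/mol. The geometry's own method gives a reaction energy in electronic energy between the minima at the two ends of the path at B3LYP-D3(BJ)/def2-SVP in the gas phase that comes to 19.2 kcal/mol. The separated molecules show a reaction energy in electronic energy between the separate, relaxed molecules of the two sides at ωB97M-V/def2-TZVP//B3LYP-D3(BJ)/def2-SVP in the gas phase that comes to 22.6 kcal/mol. The blind forecast of 18.0 kcal/mol for the reaction energy in electronic energy between the separate, relaxed molecules of the two sides at ωB97M-V/def2-TZVP//B3LYP-D3(BJ)/def2-SVP in the gas phase came out 4.6 kcal/mol too low.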